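Student: How high is the barrier when the hydroxymethyl carbon of `O=NNNCO` moves from nitrogen to the nitroso oxygen, and what does the transition state look like?

Tutor: Let me begin with how a forecaster who saw only the structures went about it. The forecaster pictured the step as an alkyl transfer inside one molecule, with a saturated carbon handed from one heteroatom to another across a cyclic arrangement. The forecaster reasoned that the product carries separated formal charges and that nothing around it would stabilise them. It reasoned that such a product should lie well above the reactant. The forecaster thought the hydroxyl group on the migrating carbon would help by letting that carbon tolerate some positive character. The forecaster expected poor overlap for a saturated carbon and growing charge separation to make the transfer costly all the same. From the energy of the product the forecaster inferred that the transition state should come late. The breaking bond was expected to be largely gone and the forming bond to be under way to a comparable extent. The forecaster argued that the ring should keep the two distances close to each other, and it expected the forming bond to be the somewhat shorter of the two.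

Now the structures themselves, with labels: `O[CH2:9][NH:1][NH:3][N:8]=[O:4]>>O[CH2:9][O:4]/[N:8]=[NH+:3]\[NH-:1]`. C9 starts out bonded to N1, the nitrogen at the end of the chain. The chain then runs through N3 and N8 to O4. In this step C9-N1 breaks and C9-O4 forms. The reacting atoms C9, N1, N3, N8 and O4 make up a ring of five atoms at the transition state. In the drawn product N1 bears a formal negative charge and N3 a formal positive one.

Take the geometry next, starting with the new bond. The optimised saddle point has a C9-O4 distance of 2.09 Å at the transition state, against a C9-O4 distance of 1.44 Å at the product end of the path. On this length, the blind forecast of 1.95 Å for C9-O4 at the transition state was 0.14 Å too short, which counts as a hit. The other bond starts from a C9-N1 distance of 1.47 Å at the reactant end of the path, and the saddle point shows a C9-N1 distance of 2.41 Å at the transition state. The forecast of 2.05 Å for C9-N1 was 0.36 Å too short.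

Lengths alone leave open how far each bond has come, and bond orders speak to that. A word on definitions: the bond orders are of Wiberg's kind, in the IAO basis and the charges are IAO charges, at B3LYP-D3(BJ)/def2-SVP. By that measure C9-N1 has covered 73% of the way to its product bond order at the transition state, while C9-O4 has covered 40% of the way to its product bond order. The two bonds are thus less evenly advanced than the forecaster expected. As for the sequence, along the path C9-O4 lags behind C9-N1. To place the saddle point on the path, note that on average the two forming and breaking bonds stand at 56% of their change in bond order at the transition state. Regarding its position, the blind forecast that the transition state would be late does not hold: the transition state is central.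

That leaves your question about the height. For the convention, what follows is electronic energy at ωB97M-V/def2-TZVP on geometries from B3LYP-D3(BJ)/def2-SVP in the gas phase wherever nothing else is named, with each barrier counted from the minimum at the reactant end of the path. The product end is reached with a reaction energy in electronic energy between the minima at the two ends of the path at ωB97M-V/def2-TZVP//B3LYP-D3(BJ)/def2-SVP in the gas phase that comes to 29.0 kcal/mol. The climb to the saddle point comes out as a 66.5 kcal/mol barrier in electronic energy above the minimum at the reactant end of the path at ωB97M-V/def2-TZVP//B3LYP-D3(BJ)/def2-SVP in the gas phase. For this height, the blind forecast of 45.0 kcal/mol for the barrier in electronic energy above the minimum at the reactant end of the path at ωB97M-V/def2-TZVP//B3LYP-D3(BJ)/def2-SVP in the gas phase was 21.5 kcal/mol too low.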